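Which bonds change in this step, `C[C:10](C)=[CH:6][N+](=O)[O-].Fc1cc(F)cc([C:4](=[O:3])[O:9][OH:7])c1>>C[C:10]1(C)[C@@H:6]([N+](=O)[O-])[O:7]1.Fc1cc(F)cc([C:4]([OH:3])=[O:9])c1`?

Three bonds have to be made, C10-O7, C6-O7 and H7-O3, and two have to be broken, O7-H7 and O7-O9. As drawn, from left to right, this step is an epoxidation of an alkene by a peracid (the Prilezhaev reaction).

Take the alkene on the left, `C[C:10](C)=[CH:6][N+](=O)[O-]`. C10 carries two methyl groups. C6 carries one hydrogen and the nitro group, whose nitrogen is drawn with a positive charge and one of whose oxygens is drawn with a negative charge.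

The peracid, `[O:3]=[C:4]([O:9][OH:7])c1cc(F)cc(F)c1`, has a benzene ring with two fluorines, each meta to the ring carbon that holds C4. C4 is double-bonded to O3 and single-bonded to O9, and the chain runs on from O9 to O7 and from O7 to H7.

O7 passes from O9 to the two alkene carbons, and C10-C6 drops to a single bond. One product, `C[C:10]1(C)[O:7][C@@H:6]1[N+](=O)[O-]`, is an epoxide, a three-membered ring of two carbons and one oxygen. In that ring C10 keeps both methyl groups as a pair on one carbon, and C6, with its hydrogen and nitro group, is drawn with one defined configuration.

H7 passes from O7 to O3. C4-O3 drops to a single bond, and O9-C4 rises to a double bond. The other product, `[O:9]=[C:4]([OH:3])c1cc(F)cc(F)c1`, is a difluorobenzoic acid, in which O3 is the hydroxyl oxygen and O9 the carbonyl oxygen.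

The two levels differ in how the energy is computed, not in the structures: the geometries are those of B3LYP-D3(BJ)/def2-SVP; electronic energies in the gas phase are used throughout; reaction energies are differences between the separate, relaxed molecules of the two sides. From B3LYP-D3(BJ)/def2-SVP to B3LYP-D3(BJ)/def2-TZVP this step's reaction energy goes from -50.6 kcal/mol to -47.3 kcal/mol; that is a shift of +3.3 kcal/mol. For this class (503 counted steps), the shift has its median at +2.8 kcal/mol; +2.3 kcal/mol to +3.4 kcal/mol holds eight of ten; among those counted, this step lies inside that span. With a further step of this class in hand, the class's rule gives that step's reaction energy at B3LYP-D3(BJ)/def2-TZVP as the one at B3LYP-D3(BJ)/def2-SVP plus 2.8 kcal/mol, allowing 0.6 kcal/mol (how far that span reaches from its median); it is the shift's spread that the margin measures: how near either level comes to the true value is another matter. For this step the rule yields -50.6 kcal/mol plus 2.8 kcal/mol, that is -47.8 kcal/mol, where B3LYP-D3(BJ)/def2-TZVP gives -47.3 kcal/mol, 0.5 kcal/mol away, inside the margin.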